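`O(c1c[cH:8][c:6]2c(o[n:1][c:7]2-[c:5]2[n+:2](ccc[cH:3]2)[O-:4])c1Cl)CC(O)=O`

The part that moves is the single bond C7-C5, which ties a pyridine oxide ring to the fused isoxazole of an aryloxyacetic acid, drawn here: `O(c1c[cH:8][c:6]2c(o[n:1][c:7]2-[c:5]2[n+:2](ccc[cH:3]2)[O-:4])c1Cl)CC(O)=O`. Within the five-membered ring, C7 is bonded to N1 and to C6, and N1 is bonded to the ring oxygen. Within the six-membered oxide ring, C5 is bonded to N2 and to C3. The benzo ring carries a chlorine atom and an oxyacetic acid chain, both far from C7-C5, and H8 sits on the benzo carbon bonded to C6. What happens here is a biaryl-type turn through the plane. Next to the axis, N2 bears an N-oxide oxygen, C3 bears a hydrogen, C6 belongs to a fused ring and N1 is bare. At the saddle point C6 faces C3 and N1 faces N2. The geometries and energies stem from OrbMol v2 (a neural network potential).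

The forecaster read the link as a biaryl-type single bond between electron-poor rings, and gave conjugation across it only a modest pull toward flatness. In the flat form named here it saw a pair of unfavourable contacts arriving together: H8 pointing at H3 in a bay-like clash, eased a little by the outward splay of the five-membered ring, and the charged O4 pressed against the lone pair of N1. It took that electrostatic repulsion between electron-rich centres to be the heavier term, and judged this flat form a true maximum, worse than the opposite one, where O4 could lean toward H8. The oxide oxygen, bulky and charged, persuaded it that the minimum was clearly twisted. It stopped short of perpendicular, reasoning that some conjugation survived and that weak contacts between the oxygen and H8 rewarded partial tilting. Its barrier then added the hydrogen clash to the oxygen and nitrogen repulsion, less a little regained conjugation.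

The potential mimics ωB97M-V in def2-TZVPD. The geometry comes first, read at each point in turn. Before the turn the twist of one ring against the other is about 35°, at the saddle point 0°, after the turn about 35°. On the twist at the start the forecaster offered 40°, which is about 5° too wide. At the saddle point the dihedral angle C6-C7-C5-N2 comes to 180°. A contact marks each edge of the molecule. At the saddle point, where C6 meets C3, H8···H3 is down to 1.84 Å. Where N1 passes N2, N1···O4 closes to 2.57 Å at the saddle. These are the contacts on which the forecast built its barrier. The bond itself and the angle beside it complete the geometric account. C7-C5 is 1.47 Å at all three points. The angle C6-C7-C5 reads 127° at the saddle, against 132° before the turn and 132° after the turn. That angle lies outside the five-membered ring, at the atom that carries the axis.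

The energies follow. Gas-phase electronic energy is meant, measured from the starting minimum. The turn has a barrier of 9.4 kcal/mol. The path was traced from a single initial conformer. The end minus the start comes to 0.1 kcal/mol, and the two count as level. A second flat form, C6 beside N2, was left out. The forecast had ranked that form apart, with O4 leaning toward H8, and its number concerns the path followed here. On the barrier the forecaster said 7.5 kcal/mol, which is 1.9 kcal/mol too low.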